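`[CoH:6]<-1(<-[P:2](C)(C)c2ccccc2)(<-[C-]#[O+])(<-[CH:5](c2nc3c(n2OCC=C)cc(cc3)C)=[CH2:3]1)<-[C-:4]#[O+]`

Next to Co6 sit the hydride H6, the phosphine P2, the carbonyl carbon C4 with a second carbon monoxide, and the side-on alkene C3-C5, whose carbon C5 carries a benzimidazole ring with an allyloxy group on nitrogen and a methyl group on the benzene ring: `[CoH:6]<-1(<-[P:2](C)(C)c2ccccc2)(<-[C-]#[O+])(<-[CH:5](c2nc3c(n2OCC=C)cc(cc3)C)=[CH2:3]1)<-[C-:4]#[O+]>>[Co:6](<-[C-]#[O+])(<-[P:2](C)(c1ccccc1)C)(<-[C-:4]#[O+])[CH2:3][CH2:5]c1n(OCC=C)c2c(n1)ccc(C)c2`. The ligands on Co6 at the start include dimethylphenylphosphine and two carbon monoxide ligands. At the start P2 stands beside H6 on Co6, and at the end it still stands beside H6. In kind, the step is an insertion of an alkene into a cobalt-hydrogen bond that gives the linear alkyl. C5-H6 forms while Co6-H6 and Co6-C5 turn into an agostic contact. The energies and geometries stem from the neural network potential OrbMol v2; OrbMol v2 approximates ωB97M-V/def2-TZVPD, and a small network taught at this level on similar steps corrected both geometries and energies. All three points were treated with paired spins, as a singlet.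

The forecaster had the structures, the type of step, the method and a remark on the start, and no number. The forecaster counted the hydride, the side-on alkene, both carbon monoxides and the phosphine on cobalt, judged the metal full, and reasoned that insertion left an open site which an agostic contact from the new methylene at C5 could only partly soothe. It reasoned that trading a strong cobalt-hydrogen bond and the alkene hold for a cobalt-carbon bond and a carbon-hydrogen bond, while losing the conjugation of the vinyl group with the ring, left only a mild descent. It expected the alkene first to turn into the plane of the cobalt-hydrogen bond, at some cost in this crowded centre, and H6 then to migrate to C5, the substituted and hindered end. It judged that the phosphine beside H6 made the hydride somewhat more hydridic but added bulk near the migrating atom. Because hydride migrations are usually easy, it settled on a moderate barrier. It expected a tight, fairly early saddle, with Co6-H6 stretched only modestly and C5-H6 still long.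

What did the calculation find? At the start the alkene lies across the line from Co6 to H6, and at the saddle point it is still partly turned. How far has the hydrogen travelled along the path? At the top of the barrier C5-H6 is 1.57 Å, in the final form 1.17 Å. The guess for C5-H6 at the saddle point, 1.65 Å, came out 0.08 Å too long. What becomes of its contact with the metal? In the starting form Co6-H6 is 1.47 Å, at the top of the barrier 1.50 Å, in the final form 1.74 Å. For Co6-H6 at the saddle point the forecast was 1.55 Å, 0.05 Å too long. And the contacts of the carbon framework? Co6-C5 is 2.05 Å in the starting form, 2.07 Å at the top of the barrier and 2.19 Å in the final form. At the end H6 and C5 are held by Co6 in an agostic contact, which the drawing leaves out. C5-C3 runs from 1.40 Å through 1.42 Å at the top of the barrier to 1.50 Å. At the top of the barrier Co6-C3 is 2.02 Å, in the final form 1.94 Å. At the top of the barrier Co6-C4 stands at 1.77 Å; it is 1.82 Å in the starting form and 1.76 Å in the final form. The angle C3-Co6-H6 is 85° at the top of the barrier, and at the top of the barrier the angle Co6-H6-C5 comes to 85°.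

What does the energy profile look like? Values are gas-phase electronic energy, measured from the first minimum. The insertion climbs an activation barrier of 12.4 kcal/mol. One initial conformer underlies the barrier. The guess for the barrier, 12.0 kcal/mol, came out 0.4 kcal/mol too low. The end lies 7.3 kcal/mol above the start, and the final form sits behind a return barrier of 5.1 kcal/mol. On end minus start the forecaster named -4.0 kcal/mol, which is 11.3 kcal/mol too low. Zero-point energy is left out of the electronic energies, while a hydrogen moves in this step. One arrangement of the ligands was computed. No other reactive group of the molecule was tried. Only this step of the cycle was calculated. The calculation did not choose which carbon ends on cobalt; the drawing set it.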